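The ethyl member joins `CC/[CH:4]=[N+:8](\C)[CH2-:1]` to `C[C:3](CO)=[CH2:2]`. Its dipole has N8 as the middle atom, and N8 carries a methyl group. One end of the dipole, C1, is a bare methylene, and the other end, C4, bears the ethyl group. In the alkene, C3 carries a methyl and a hydroxymethyl group, and C2 is a bare methylene. The hydrogen member, `C[N+:8](=[CH2:4])[CH2-:1]`, has hydrogen in place of the ethyl group on C4 and meets the same alkene. The two reactions as drawn are `CC/[CH:4]=[N+:8](\C)[CH2-:1].C[C:3](CO)=[CH2:2]>>CC[C@@H:4]1[N:8](C)[CH2:1][C@@:3](C)(CO)[CH2:2]1` and `C[N+:8](=[CH2:4])[CH2-:1].C[C:3](CO)=[CH2:2]>>C[N:8]1[CH2:4][CH2:2][C@:3](C)(CO)[CH2:1]1`. In each, C4-C2 and C1-C3 form, and C4-N8 and C2-C3 drop to single bonds. A ring of five atoms closes, made of C4, N8, C1, C3 and C2. The varied group therefore stands on an atom that gains a bond.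

From the structures one would expect two effects of the ethyl group to compete. The forecaster reasoned that the ethyl group would be a weak donor and would give the orbital interaction a small gain. It expected repulsion as well, between the ethyl chain and the groups on C3. The forecaster judged that this repulsion would outweigh the electronic gain and that the hydrogen member would have the lower barrier. It expected a gap of definite size between the two barriers.

Energies are given in electronic energy at ωB97M-V/def2-TZVP//B3LYP-D3(BJ)/def2-SVP in the gas phase and a barrier is counted from the separated molecules, unless something else is named. The blind forecast that the hydrogen member would have the lower barrier does not hold: the barrier in electronic energy above the separated molecules at ωB97M-V/def2-TZVP//B3LYP-D3(BJ)/def2-SVP in the gas phase for the hydrogen member, 0.2 kcal/mol, is higher than that for the ethyl member, -2.8 kcal/mol. As to the size of the gap, the blind forecast of 2.0 kcal/mol for the gap by which the hydrogen member would lie below the other, both barriers taken in electronic energy above the separated molecules at ωB97M-V/def2-TZVP//B3LYP-D3(BJ)/def2-SVP in the gas phase, came out 5.0 kcal/mol too large. In the calculation, the barrier in electronic energy above the separated molecules at ωB97M-V/def2-TZVP//B3LYP-D3(BJ)/def2-SVP in the gas phase of the ethyl member lies 3.0 kcal/mol below that of the hydrogen member.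

The two transition states can now be read bond by bond, beginning at the carbon that carries the change. In both members the reacting atoms form a ring of five atoms there, endo with the methyl group as reference. The bond orders are of Wiberg's kind, in the IAO basis, at B3LYP-D3(BJ)/def2-SVP. At C4, where the change sits, C4-C2 at the transition state of the ethyl member, 2.56 Å, is longer than that bond at the transition state of the hydrogen member, 2.52 Å. At the other end of the dipole, C1-C3 at the transition state of the hydrogen member, 2.49 Å, is shorter than that bond at the transition state of the ethyl member, 2.54 Å. Within the ethyl member, C4-C2 at the transition state of the ethyl member, 2.56 Å, and C1-C3, 2.54 Å, are about the same, and at the transition state of the ethyl member, C1-C3 and C4-C2 are about equally far along. For the hydrogen member, C4-C2 at the transition state of the hydrogen member, 2.52 Å, and C1-C3, 2.49 Å, are about the same, and C4-C2 and C1-C3 are about equally far along at the transition state of the hydrogen member. The two members are about the same in the share of its change in bond order that C4-C2 has made and the share of its change in bond order that C1-C3 has made, all at the transition state. Across the pair, the transition state is early in both members.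

The step ends at the ring: the ethyl member closes to `CC[C@H]1C[C@](C)(CO)CN1C` and the hydrogen member to `CN1CC[C@](C)(CO)C1`. Between these two ends of the path, the reaction energy in electronic energy between the separate, relaxed molecules of the two sides at ωB97M-V/def2-TZVP//B3LYP-D3(BJ)/def2-SVP in the gas phase for the hydrogen member, -76.6 kcal/mol, is higher than that for the ethyl member, -79.1 kcal/mol. Beside the barriers above stands a second pair of values: the barrier in electronic energy above the separated molecules at B3LYP-D3(BJ)/def2-SVP in the gas phase for the ethyl member, -5.0 kcal/mol, is lower than that for the hydrogen member, -2.7 kcal/mol.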